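`C[C:6]#[CH:2].COC(=O)C[S:9][OH:8]>>COC(=O)C[S@@:9]([C:6](C)=[CH2:2])=[O:8]`

`C[C:6]#[CH:2].C1CCC([S:9][OH:8])C1>>C[C:6](=[CH2:2])[S@:9](C1CCCC1)=[O:8]`

Each of the two reactions drawn here, read from left to right, is a syn addition of a sulfenic acid to an alkyne over five centres, giving the vinyl sulfoxide.

The single change between the two structures is the group on S9. In the (methoxycarbonyl)methyl member that group is a methylene carrying a methyl ester; in the cyclopentyl member it is a saturated ring of five carbons, attached through one ring carbon. The group sits directly on S9, an atom that gains a bond, and its own bonds are drawn alike on both sides of the arrow. The rest is common to the two reactions. The alkyne partner is propyne: C2 is the terminal carbon, holding its hydrogen, and C6 is the internal carbon, holding a methyl group. In the sulfenic acid, S9 is bonded to O8, and O8 is bonded to H8. C2-H8 and C6-S9 form, and O8-H8 breaks, which hands H8 from oxygen to the terminal carbon. As drawn, C2-C6 is a triple bond in the alkyne and a double bond in the product, and the sulfur-oxygen link, single in the acid, is double in the sulfoxide. In each product S9 carries O8, the varied group and C6, and C6 carries the methyl group and a methylene end at C2.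

The zero of both barriers is the separated molecules; both kinds of energy rest on the geometries computed at B3LYP-D3(BJ)/def2-SVP, and the harmonic frequencies are computed there too; at 1.0 kcal/mol or less a gap counts as too close to call; all barriers here come from one level, B3LYP-D3(BJ)/def2-SVP, in the gas phase; 298.15 K and 1 atm, ideal gas, are the conditions of the free energies; two freely moving molecules have become one body at the saddle point, which trades translation and rotation for vibration, and the free energy counts this trade where the electronic energy does not.

In electronic energy the calculation gives 8.8 kcal/mol for the (methoxycarbonyl)methyl member and 7.5 kcal/mol for the cyclopentyl member: the cyclopentyl member has the lower barrier, by 1.3 kcal/mol.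

The (methoxycarbonyl)methyl member comes to a barrier of 19.1 kcal/mol in free energy, the cyclopentyl member to one of 17.4 kcal/mol: the two lie 1.7 kcal/mol apart, and the cyclopentyl member has the lower barrier.

From electronic energy to free energy the (methoxycarbonyl)methyl member's barrier moves by +10.3 kcal/mol and the cyclopentyl member's by +9.9 kcal/mol; with its sign, as the cyclopentyl member's barrier less the (methoxycarbonyl)methyl member's, the gap reads -1.3 kcal/mol and then -1.7 kcal/mol: a move of 0.4 kcal/mol.

Taking the counted pairs of the class together, 274 pairs of 197 reactions, barriers move by 10.3 kcal/mol in the median, gaps by 0.3 kcal/mol, each taken without its sign; in eight of ten pairs the gap moves by 0.7 kcal/mol at most; counted over the 119 pairs whose gap is called in electronic energy: the same order in free energy in 101, the other order in none, too close to call in 18; the count takes in this pair too.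

When a further pair of the class is taken up, what the gap is in electronic energy serves as the estimate in free energy, and eight of ten stay within 0.7 kcal/mol of that; a single barrier is another matter: its median move, 10.3 kcal/mol, is at least twice the gap's, 0.3 kcal/mol; what is counted is what the change of the kind of energy does to a pair's gap, not the error of the harmonic treatment.

The gap of this pair moves by 0.4 kcal/mol, which lies within the 0.7 kcal/mol that covers eight cases of ten; the order of the two holds, with the cyclopentyl member the lower in electronic energy as in free energy.

How often such an estimate holds was counted on some computed cases of the class; for further cases it may hold less often.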